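`C/[N:4]=[CH:9]/[CH:8]=[CH:3]\[O:2][C:7](=O)c1cccc(F)c1`

The bond to be made is N4-C7 and the bond to be broken is O2-C7, in the reaction `C/[N:4]=[CH:9]/[CH:8]=[CH:3]\[O:2][C:7](=O)c1cccc(F)c1>>C[N:4](/[CH:9]=[CH:8]\[CH:3]=[O:2])[C:7](=O)c1cccc(F)c1`. As drawn, from left to right, this step is a 1,5-shift of an acyl group from oxygen to nitrogen.

The reactant is an enol ester that also contains an imine. Its acyl carbon C7 carries a doubly bonded oxygen and a phenyl ring with a fluorine meta to the point of attachment, and it is singly bonded to O2. The atoms O2, C3, C8, C9 and N4 make up an open chain with O2 at one end and N4 at the other. In the reactant, O2 is singly bonded to C3, C3 is doubly bonded to C8, C8 is singly bonded to C9, and C9 is doubly bonded to N4. Each of the three carbons C3, C8 and C9 bears one hydrogen, and N4 bears a methyl group.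

The product is a tertiary amide that also contains an aldehyde. Its nitrogen N4 has three carbon neighbours: C7, C9 and the methyl carbon. The chain now ends in the aldehyde carbonyl, made up of C3 and O2, and an alkene unit made up of C9 and C8 links that carbonyl to the amide nitrogen.

Along the chain, N4-C9 drops to a single bond, C9-C8 rises to a double bond, C8-C3 drops to a single bond and C3-O2 rises to a double bond.

The geometries come from B3LYP-D3(BJ)/def2-SVP and stay the same at both levels; by reaction energy is meant the difference between the reactant and the product, each at its lowest located minimum; the comparison is of electronic energies in the gas phase. For this step the calculation gives a reaction energy of -6.1 kcal/mol at B3LYP-D3(BJ)/def2-SVP and of -3.4 kcal/mol at ωB97M-V/def2-TZVP: a shift of +2.7 kcal/mol. Over 156 counted steps of this class, the median shift is +2.6 kcal/mol and eight of ten fall between +0.7 kcal/mol and +3.4 kcal/mol; this step, one of those counted, lies inside that span. On a further step of the class, add 2.6 kcal/mol to its reaction energy at B3LYP-D3(BJ)/def2-SVP to estimate the one at ωB97M-V/def2-TZVP, usually to within 1.9 kcal/mol, that span's farthest reach from its median; what the margin covers is the shift's spread among the counted steps, not the error of either level. Worked on this step, -6.1 kcal/mol plus 2.6 kcal/mol makes -3.5 kcal/mol; at ωB97M-V/def2-TZVP the calculation gives -3.4 kcal/mol, 0.1 kcal/mol away, inside the margin.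

How often such an estimate holds was counted on some computed cases of the class; for further cases it may hold less often.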